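`[CH:1]#[N+:4][O-:7].CC(=O)/[CH:9]=[CH:2]/C(F)(F)F>>CC(=O)[C@@H:9]1[CH:1]=[N:4][O:7][C@H:2]1C(F)(F)F`

`[CH:1]#[N+:4][O-:7].CC(=O)/[CH:9]=[CH:2]/C(C)C>>CC(=O)[C@H:9]1[CH:1]=[N:4][O:7][C@@H:2]1C(C)C`

The two reactions drawn here belong to one class: read from left to right, each is a 1,3-dipolar cycloaddition of a nitrile oxide to an alkene.

Both reactions start from the same nitrile oxide, whose chain runs C1, N4, O7: C1 carries one hydrogen and a triple bond to N4, N4 bears a positive formal charge and O7 a negative one. Its partner in each member is an alkene whose double bond joins C9 and C2, with an acetyl group on C9. The bonds that change are also common to both reactions. Two bonds form, C1-C9 and O7-C2, and none is drawn as breaking. C9-C2 drops to a single bond, C1-N4 drops to a double bond, and the formal charges on N4 and O7 disappear. The one group that is changed stands on C2: a trifluoromethyl group in the trifluoromethyl member, an isopropyl group in the isopropyl member. This group is bonded directly to an atom that gains a bond, and its own bonds stay as drawn. Each product is a five-membered ring of C1, N4, O7, C2 and C9, carrying the acetyl group on C9 and the changed group on C2.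

The two barriers have one kind of zero: the separated molecules; no lower barrier is named where the two lie within 1.0 kcal/mol; the geometries come from the gas phase for both media; every barrier below is an electronic energy at B3LYP-D3(BJ)/def2-SVP.

The barriers in the gas phase are 7.8 kcal/mol for the trifluoromethyl member and 8.2 kcal/mol for the isopropyl member: the two lie 0.4 kcal/mol apart, too close to call.

In a conductor-like polarizable continuum model of acetonitrile one finds a barrier of 8.9 kcal/mol for the trifluoromethyl member and of 10.4 kcal/mol for the isopropyl member, a gap of 1.5 kcal/mol with the trifluoromethyl member as the lower.

With the change of medium the trifluoromethyl member's barrier moves by +1.1 kcal/mol and the isopropyl member's by +2.2 kcal/mol; taken as the isopropyl member's barrier less the trifluoromethyl member's, the gap is +0.4 kcal/mol in the gas phase and +1.5 kcal/mol in the conductor-like model of acetonitrile, a move of 1.1 kcal/mol.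

Over 781 counted pairs, made of 884 reactions of this class, a barrier's move has a median size of 1.6 kcal/mol, a gap's move one of 0.3 kcal/mol, and eight of ten gaps move by no more than 0.7 kcal/mol; among the 445 pairs with a called gap in the gas phase the order is the same in the conductor-like model of acetonitrile for 388, the other way round for 1 and too close to call for 56; this pair is among those counted.

As for a further pair of this class, the gap in the conductor-like model of acetonitrile is usually found within 0.7 kcal/mol of the gap in the gas phase; the barriers themselves move at least twice as far: 1.6 kcal/mol in the median against 0.3 kcal/mol; none of these numbers says how accurate the continuum model is.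

This pair's gap moves by 1.1 kcal/mol, beyond the 0.7 kcal/mol that eight of ten keep; in the gas phase the two are too close to call; in the conductor-like model of acetonitrile the trifluoromethyl member has the lower barrier.

How often such an estimate holds was counted on some computed cases of the class; for further cases it may hold less often.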